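What happens in the step `N#CC[N:1]=[N+:9]=[N-:5].COC(OC)[CH:3]=[CH2:8]>>COC(OC)[C@@H:3]1[N:5]=[N:9][N:1](CC#N)[CH2:8]1`, and how high is its barrier?

The bonds to be made are N1-C8 and N5-C3, and no bond has to break outright. As drawn, N1-N9 drops to a single bond and C8-C3 drops to a single bond. N9-N5 stands as a double bond on both sides of the arrow.

The azide `N#CC[N:1]=[N+:9]=[N-:5]` is a chain of three nitrogens, N1, N9 and N5. N1 carries the cyanomethyl group, N9 in the middle bears the formal plus charge, and N5 at the end bears the formal minus charge. The alkene `[CH2:8]=[CH:3]C(OC)OC` has two carbons in its double bond: C8 is the methylene end, and C3 carries one hydrogen and the dimethoxymethyl group.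

The two ends of the azide chain meet the two ends of the alkene. N1, the nitrogen with the substituent, joins the methylene end C8, and N5, the terminal nitrogen with no substituent, joins C3, the carbon with the substituent. N1-C8 and N5-C3 form in the same step. At the transition state the reacting atoms N1, N9, N5, C3 and C8 form a ring of five atoms.

In the product `COC(OC)[C@H:3]1[CH2:8][N:1](CC#N)[N:9]=[N:5]1` the atoms C3, N5, N9, N1 and C8 are joined in a ring, and N5 and N9 share the one double bond of that ring. N1 now has three single bonds, to N9, to C8 and to the cyanomethyl group, and the drawn product bears no formal charges. C3 carries the hydrogen and the dimethoxymethyl group beside its two ring bonds, and it is a stereocentre as drawn. The cyano group and both methoxy groups keep their bonds as drawn and stand outside the ring.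

Each number in a solvent rests on single points at the gas-phase geometries, in electronic energy at B3LYP-D3(BJ)/def2-SVP, and is set against the gas phase; the barrier is counted from the complex of the two partners; up to 0.5 kcal/mol counts as about the same.

The calculation finds a barrier of 15.6 kcal/mol in the gas phase.

For acetonitrile, the conductor-like model raises the barrier by 0.9 kcal/mol; SMD raises it by 0.4 kcal/mol: the second counts as about the same as in the gas phase.

For toluene, the conductor-like model raises the barrier by 0.6 kcal/mol; SMD leaves it unchanged to the tenth of a kcal/mol: the second counts as about the same as in the gas phase.

In the conductor-like model the barrier comes out about the same in acetonitrile and in toluene: 0.3 kcal/mol apart.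

The charges are IAO charges.

The labelled atoms are the azide nitrogens N1, N9 and N5 and the alkene carbons C3 and C8, and at them N1-C8 and N5-C3 form, and N1-N9 and C8-C3 drop to single bonds.

At the transition state the labelled atoms bear 0.27 e less charge, signs aside, than at the reactant end of the path.

In every 100 steps computed alike whose labelled atoms bear over 0.10 e less charge, signs aside, at the transition state, acetonitrile in the conductor-like model lowers the barrier in 31, raises it in 31 and leaves it about the same in 38: this step belongs to the 31 with the higher barrier; in SMD acetonitrile leaves this step's barrier about the same.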